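`N[c:2]1[cH:8][cH:9][n:3]([CH3:6])[cH:4]1`

A: Begin with the ring in which the bonds change. At the saddle point the reacting atoms H6, C6, N3 and C4 form a ring of four atoms.
B: Show me the two ends.
A: The starting molecule is `N[c:2]1[cH:8][cH:9][n:3]([CH3:6])[cH:4]1`. N3 carries the methyl carbon C6, and C4 is the ring carbon next to N3, on the side of the amino-bearing C2. The other end is `N[C:2]1=[CH:8][CH:9]=[N+:3]([CH2-:6])[CH2:4]1`.
B: So H6 goes from the methyl group to the neighbouring ring carbon.
A: Yes. C6-H6 breaks and C4-H6 forms, in the same step. As drawn, C6 is left with a formal negative charge and N3 with a formal positive one.
B: And the carbon skeleton?
A: C2-C4 drops to a single bond, C8-C2 rises to a double bond, and C9-C8 drops to a single bond, while next to it C9-N3 rises to a double bond. C4 ends as a saturated carbon with two hydrogens.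
B: Which convention do your energies use?
A: One statement for the whole talk: unless something else is named, an energy here is an electronic energy at B3LYP-D3(BJ)/def2-SVP in the gas phase, and a barrier is counted from the minimum at the reactant end of the path. The saddle point and the minima on both sides were optimised there, and every other level is a single point on those structures.
B: Then my questions. How high is the climb at the level of the optimisation? What do the other functionals give for it? How high does the far end lie?
A: For the climb, the calculation gives an 86.6 kcal/mol barrier in electronic energy above the minimum at the reactant end of the path at B3LYP-D3(BJ)/def2-SVP in the gas phase.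
B: And with the dispersion term left out?
A: Then it gives an 86.9 kcal/mol barrier in electronic energy above the minimum at the reactant end of the path at B3LYP/def2-SVP//B3LYP-D3(BJ)/def2-SVP in the gas phase.
B: Next functional, with the other basis set.
A: There the calculation finds a 92.2 kcal/mol barrier in electronic energy above the minimum at the reactant end of the path at M06-2X/def2-TZVP//B3LYP-D3(BJ)/def2-SVP in the gas phase.
B: And the remaining one?
A: That calculation yields a 90.3 kcal/mol barrier in electronic energy above the minimum at the reactant end of the path at ωB97M-V/def2-TZVP//B3LYP-D3(BJ)/def2-SVP in the gas phase.
B: Now the far end, same order of levels.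
A: The optimisation level puts the product at a reaction energy of 45.8 kcal/mol in electronic energy between the minima at the two ends of the path at B3LYP-D3(BJ)/def2-SVP in the gas phase. Leaving out the dispersion term gives a reaction energy of 46.2 kcal/mol in electronic energy between the minima at the two ends of the path at B3LYP/def2-SVP//B3LYP-D3(BJ)/def2-SVP in the gas phase.
B: The two others?
A: The calculation gives a reaction energy of 49.8 kcal/mol in electronic energy between the minima at the two ends of the path at M06-2X/def2-TZVP//B3LYP-D3(BJ)/def2-SVP in the gas phase. After it comes a reaction energy of 50.9 kcal/mol in electronic energy between the minima at the two ends of the path at ωB97M-V/def2-TZVP//B3LYP-D3(BJ)/def2-SVP in the gas phase.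
B: How does the barrier move against the level of the geometries?
A: On the dispersion term the calculation says that at B3LYP-D3(BJ)/def2-SVP, in electronic energy, the D3(BJ) dispersion term moves the barrier, counted from the minimum at the reactant end of the path, by 0.4 kcal/mol, which counts as about the same.
B: And the change of functional and basis set?
A: According to the calculation, going from B3LYP-D3(BJ)/def2-SVP to M06-2X/def2-TZVP//B3LYP-D3(BJ)/def2-SVP, in electronic energy in the gas phase, raises the barrier, counted from the minimum at the reactant end of the path, by 5.7 kcal/mol.
B: The other one?
A: By the same reckoning, going from B3LYP-D3(BJ)/def2-SVP to ωB97M-V/def2-TZVP//B3LYP-D3(BJ)/def2-SVP, in electronic energy in the gas phase, raises the barrier, counted from the minimum at the reactant end of the path, by 3.8 kcal/mol.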